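`N#CC[N:7]=[N+:3]=[N-:8].CCC[C:6]1=[CH:1]CCC1`

Five reacting atoms make up the ring at the saddle point of this step, N7, N3, N8, C1 and C6, and a sceptic starts by reading them off the drawing: `N#CC[N:7]=[N+:3]=[N-:8].CCC[C:6]1=[CH:1]CCC1>>CCC[C@@:6]12CCC[C@@H:1]1[N:8]=[N:3][N:7]2CC#N`. As drawn, from left to right, this step is a 1,3-dipolar cycloaddition of an azide to an alkene.

What can be taken from the structures alone? N7 is the azide nitrogen that carries the methylene bearing the cyano group, and N8 is the terminal nitrogen. In the ring alkene, C6 holds the propyl chain and C1 holds a hydrogen. Two bonds form, N7-C6 and N8-C1. C6-C1 drops to a single bond, and so does N7-N3.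

The drawing leaves the energy open. How high is the barrier to this ring closure, and how much of that figure belongs to the level of theory? The geometries of the saddle point and of the minima on both sides were optimised at B3LYP-D3(BJ)/def2-SVP, and every other level here is a single point on those structures.

Every number needs its terms: the setting, unless another is named: electronic energy, B3LYP-D3(BJ)/def2-SVP, the gas phase, with a barrier measured from the separated molecules. On the geometry's own level, the step has a barrier of 9.7 kcal/mol at B3LYP-D3(BJ)/def2-SVP in the gas phase, in electronic energy, above the separated molecules. What comes out when the basis set is exchanged and the functional's name stays? That single point yields a barrier of 8.4 kcal/mol at B3LYP-D3(BJ)/6-31G(d)//B3LYP-D3(BJ)/def2-SVP in the gas phase, in electronic energy, above the separated molecules. And with a different name on both counts? Here the step has a barrier of 15.3 kcal/mol at M06-2X/6-311+G(d,p)//B3LYP-D3(BJ)/def2-SVP in the gas phase, in electronic energy, above the separated molecules.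

Now the energy between the two sides, in the same order of levels. The geometry's own level brings a reaction energy of -34.4 kcal/mol at B3LYP-D3(BJ)/def2-SVP in the gas phase, in electronic energy, between the separate, relaxed molecules of the two sides. The next single point brings a reaction energy of -34.9 kcal/mol at B3LYP-D3(BJ)/6-31G(d)//B3LYP-D3(BJ)/def2-SVP in the gas phase, in electronic energy, between the separate, relaxed molecules of the two sides. The last one brings a reaction energy of -37.7 kcal/mol at M06-2X/6-311+G(d,p)//B3LYP-D3(BJ)/def2-SVP in the gas phase, in electronic energy, between the separate, relaxed molecules of the two sides.

What remains to be asked is the size and direction of each difference in the barrier, measured against the geometry's own level. For the exchange of basis set, in electronic energy in the gas phase, the change from B3LYP-D3(BJ)/def2-SVP to B3LYP-D3(BJ)/6-31G(d)//B3LYP-D3(BJ)/def2-SVP lowers the barrier, counted from the separated molecules, by 1.3 kcal/mol. For the remaining level, in electronic energy in the gas phase, the change from B3LYP-D3(BJ)/def2-SVP to M06-2X/6-311+G(d,p)//B3LYP-D3(BJ)/def2-SVP raises the barrier, counted from the separated molecules, by 5.6 kcal/mol.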